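Student: Looking at `O=C(S[C@@]12CC[C@H]([OH:2])[C@@H]1C(=O)NC2=O)c1ccccc1.Cn1cc[n+:6]([C:4](C)=O)c1.CC(=O)[O-:9]>>C[C:4](=O)[O:2][C@H]1CC[C@@]2(SC(=O)c3ccccc3)C(=O)NC(=O)[C@@H]12.CC(=O)[OH:9].Cn1cc[n:6]c1`, what has to happen at O2, and how large is the barrier?

Tutor: Let us read the groups off the drawing. O2 carries H2 and stands on a ring carbon that also bears one hydrogen. One neighbour of that carbon is a methylene group, and the other is a ring-fusion carbon bearing a carbonyl group of the imide. The second ring-fusion carbon holds a benzoyl group bound through sulfur. In the acetyl methylimidazolium, C4 is a carbonyl carbon with a methyl group, and it is bonded to N6, a nitrogen of the positively charged ring. In the acetate, O9 carries the formal negative charge.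

The drawing shows an acyl transfer from an acyl imidazolium ion to an alcohol, with a carboxylate taking the proton.

Comparing the two sides of the drawing, O2-C4 forms and C4-N6 breaks at the acetyl carbon. At the hydrogen, O2-H2 breaks and H2-O9 forms.

Now we can ask about the transition state. How close has O2 come to C4, and where does H2 stand between O2 and O9? The optimised structure shows O2-C4 measuring 1.95 Å and H2-O9 at 1.17 Å and C4-N6 at 1.52 Å and O2-H2 at 1.24 Å in the transition structure. What lengths frame these values? The breaking bonds appear as C4-N6 at 1.46 Å at the start of the path and O2-H2 at 1.01 Å at the reactant end. The forming bonds appear as O2-C4 at 1.37 Å at the product end of the path and H2-O9 at 0.98 Å at the path's end.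

Lengths of unlike bonds are awkward to set side by side, so what do the bond orders say? The bond orders are Wiberg values, computed with GFN2-xTB. At the acetyl carbon, the computation gives O2-C4 with a bond order of 0.33 at the transition state and C4-N6 with a bond order of 0.82. Around the hydrogen, the same structure has O2-H2 with a bond order of 0.36 and H2-O9 with a bond order of 0.47.

That leaves your question about the energy. Counting starts at the starting minimum, in gas-phase electronic energy; at the start of the path the molecules lie together as one complex. Behind both energies and geometries stands OrbMol v2 (a neural network potential). The potential approximates ωB97M-V with def2-TZVPD. A small network taught on similar steps at the potential's target DFT level corrected each electronic energy. For this step, the calculation arrives at an activation barrier of 6.4 kcal/mol. Just one starting conformer and arrangement of the partners was followed.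

And where does the step finish? The products come out with a -21.2 kcal/mol reaction energy between the path's two minima, the products lying together as one complex. Zero-point energy is missing from the electronic energies, and a hydrogen moves in this step. The path ends with the imidazole off the carbon, and a shallow adduct in between cannot be ruled out at the reference level.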